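How high is the barrier for `C[C:6](C)=[N+:1]=[N-:2].Clc1ccccc1C[C:7]#[CH:5]>>C[C:6]1(C)[N:1]=[N:2][CH:5]=[C:7]1Cc1ccccc1Cl`, and what does its transition state look like?

The forecaster thought that the two methyl groups on C6 should make that carbon more nucleophilic. As drawn, from left to right, this step is a 1,3-dipolar cycloaddition of a diazo compound to an alkyne. Partner A is `C[C:6](C)=[N+:1]=[N-:2]`, which bears N1, N2 and C6, and partner B is `[CH:5]#[C:7]Cc1ccccc1Cl`, which bears C5 and C7.

Let us read the drawing slowly, because everything starts there. C6 bears two methyl groups and is joined to N1, and N1 is joined to the terminal nitrogen N2. On the alkyne, C7 carries the arm with the chlorinated ring, while C5 is the terminal carbon with its hydrogen. Two bonds form, C6-C7 and N2-C5, and the ring in the product has five atoms.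

Now follow the forecaster, who had only these structures to go on. The forecaster judged the chlorinated ring too far away to take part electronically. It reasoned that the nucleophilic carbon C6 would attack the internal alkyne carbon C7. The forecaster expected C6-C7 to be the shorter forming bond at the transition state and N2-C5 the longer one. It reasoned as well that the substituents at both ends of C6-C7 should keep that bond somewhat long.

The forecaster reasoned that trading two pi bonds for two sigma bonds should release a great deal of energy. It concluded that the transition state should lie early, with both forming bonds still long. The forecaster judged that an alkyne with no activating group should offer no help with the climb. It thought that organising two substituted partners would cost entropy even from the complex. It concluded with one figure for the barrier in free energy.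

Now we can turn to the calculation and take one question at a time, geometry before energy. We begin at the saddle point itself, which has a single imaginary frequency of 449i cm-1; the path runs in one stage.

Look at the carbon end of the new ring. The optimised structure has C6-C7 at 2.32 Å at the transition state. The forecast of 2.30 Å for C6-C7 is 0.02 Å shorter than the calculated value and counts as a hit.

The nitrogen end is next. The same structure has N2-C5 at 2.27 Å. The forecast of 2.45 Å for N2-C5 is 0.18 Å longer than the calculated value.

You may want a yardstick for those two distances. The finished ring has C6-C7 at 1.51 Å at the product end of the path and N2-C5 at 1.43 Å. Back at the saddle point, of the stretching of the two forming bonds in the imaginary mode, C6-C7 makes up 58%, and of the stretching of the two forming bonds in the imaginary mode, N2-C5 makes up 42%.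

Distances are one way to look at a bond, and electron sharing is another. For these numbers, the bond orders are of Wiberg's kind, in the IAO basis, at B3LYP-D3(BJ)/def2-SVP. The bond order of C6-C7 at the transition state, 0.27, and that of N2-C5, 0.27, are about the same. The bonds already present in the partners stand at a C6-N1 bond order of 1.28 at the transition state, a C7-C5 bond order of 2.57 and an N1-N2 bond order of 2.27. C6-C7 stands at 28% of its change in bond order, and N2-C5 stands at 24% of its change in bond order. On average the two forming bonds stand at 26% of their change in bond order, and the calculation gives a synchronicity of 0.93 at the transition state. The blind forecast that the transition state would be early holds: the transition state is early.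

What remains is energy. One convention comes before any of it: unless something else is named, barriers are counted from the complex of the two partners and given in free energy (low modes after Grimme, 1 atm), in the gas phase, at ωB97M-V/def2-TZVP//B3LYP-D3(BJ)/def2-SVP. On the frontier orbitals, the gap from the HOMO of partner B to the LUMO of partner A at B3LYP-D3(BJ)/def2-SVP, 5.8 eV, is larger than the gap from the HOMO of partner A to the LUMO of partner B at B3LYP-D3(BJ)/def2-SVP, 4.8 eV.

Bending both partners into their saddle-point shapes has a price. The electronic distortion energy of partner A at B3LYP-D3(BJ)/def2-SVP in the gas phase, 15.8 kcal/mol, is larger than that of partner B, 12.2 kcal/mol.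

The whole step, from one end of the path to the other, comes to a reaction energy of -47.6 kcal/mol between the minima at the two ends of the path, in free energy (low modes after Grimme, 1 atm) at ωB97M-V/def2-TZVP//B3LYP-D3(BJ)/def2-SVP in the gas phase.

That leaves your first question, the climb from the complex. The barrier in free energy (low modes after Grimme, 1 atm) above the complex of the two partners in the gas phase, always with the saddle point and the minima on both sides as optimised at B3LYP-D3(BJ)/def2-SVP, comes to 19.4 kcal/mol at B3LYP-D3(BJ)/def2-SVP, 18.7 kcal/mol at B3LYP/6-31G(d), 18.1 kcal/mol at B3LYP-D3(BJ)/6-31G(d), 20.0 kcal/mol at B3LYP-D3(BJ)/def2-TZVP and 20.8 kcal/mol at ωB97M-V/def2-TZVP. The blind forecast of 22.0 kcal/mol for the barrier in free energy (low modes after Grimme, 1 atm) above the complex of the two partners at ωB97M-V/def2-TZVP//B3LYP-D3(BJ)/def2-SVP in the gas phase lies 1.2 kcal/mol over the calculated value and counts as a hit.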